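As drawn, the step is `O=[C:4]1[CH2:8]/[C:7](=C\c2ccncc2)[O:6]1>>O=[C:4]=[CH2:8].C(c1ccncc1)=[C:7]=[O:6]`, with a carbonyl oxygen on C4 and a pyridine ring on the alkylidene carbon double-bonded to C7. The step drawn here, read from left to right, is a [2+2] cycloreversion of a 4-alkylidene beta-lactone to two ketenes. The reactant, `O=[C:4]1[CH2:8]/[C:7](=C\c2ccncc2)[O:6]1`, is a single molecule with a four-membered ring made up of C4, C8, C7 and O6. C4 is the carbonyl carbon of the lactone and O6 its ring oxygen. C8 is a methylene carbon, and C7 is the ring carbon of the alkylidene double bond. The pyridine ring is joined through the carbon opposite its nitrogen, and the alkylidene carbon also bears one hydrogen. The product side holds two molecules. One, `O=[C:4]=[CH2:8]`, is the parent ketene, built from C8, C4 and the carbonyl oxygen. The other, `C(c1ccncc1)=[C:7]=[O:6]`, is a ketene with the pyridine ring on its terminal carbon, built from the alkylidene carbon, C7 and O6. Two bonds break: C8-C7, between the methylene carbon and the alkylidene ring carbon, and C4-O6, between the carbonyl carbon and the ring oxygen. No pair of atoms is bonded on the product side that is unbonded in the reactant. C8-C4 rises to a double bond in the parent ketene, with C4 as its central carbon. O6-C7 rises to a double bond in the pyridine-bearing ketene, with C7 as its central carbon. The class is one in which one molecule becomes two; a single level serves throughout, B3LYP-D3(BJ)/def2-SVP in the gas phase, for geometries and harmonic frequencies too; for both reaction energies the reactant side's energy is taken off the product side's: a difference between the separate, relaxed molecules of the two sides. The electronic reaction energy of this step, 27.2 kcal/mol, becomes 22.0 kcal/mol with zero-point energy: the correction amounts to -5.2 kcal/mol. Zero-point energy is what vibrations hold even at absolute zero; where one molecule splits, some of its vibrations turn into translation and rotation of the two parts, which takes from the product side's zero-point energy. Class aside, over 8,144 computed steps in which one molecule becomes two, none larger than 24 non-hydrogen atoms, the correction has a median of -3.8 kcal/mol, and four in five lie between -5.0 kcal/mol and -2.4 kcal/mol; so a step of no known class is estimated by its electronic reaction energy less 3.8 kcal/mol, with 1.4 kcal/mol as the margin. Counting this class alone, 54 steps give a median correction of -4.9 kcal/mol, four in five between -5.3 kcal/mol and -4.5 kcal/mol; this step lies inside that range. The class's rule gives a further step's reaction energy with zero-point energy as its electronic reaction energy less 4.9 kcal/mol, give or take 0.4 kcal/mol, that range's farthest reach from its median; neither margin says how accurate a reaction energy is at this level: each measures the spread of the correction. On this step the coarser rule gives 23.4 kcal/mol against 22.0 kcal/mol computed: 1.4 kcal/mol apart, inside the coarser rule's margin of 1.4 kcal/mol. Worked with the class's median, 27.2 kcal/mol less 4.9 kcal/mol comes to 22.3 kcal/mol, 0.3 kcal/mol from the computed 22.0 kcal/mol, inside the class's margin of 0.4 kcal/mol; the nearer estimate is the class's.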